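The bonds to name in `CC(C)(C)[n:1]1[n:9][n:4][c:7](C(F)(F)F)[n:2]1>>CC(C)(C)[N-:1][N+:2]#[C:7]C(F)(F)F.[N:9]#[N:4]` are C7-N4 and N1-N9. As drawn, from left to right, this step is a loss of dinitrogen from a 2-substituted tetrazole to a nitrile imine.

The reactant, `CC(C)(C)[n:1]1[n:9][n:4][c:7](C(F)(F)F)[n:2]1`, is a five-membered ring of four nitrogens and one carbon, running N1, N9, N4, C7, N2 and back to N1. Ring atom N1 carries a tert-butyl group, its central carbon bonded to N1 and to three methyl groups, and C7 carries a trifluoromethyl group, three fluorines on one carbon. Both named bonds break: C7-N4 is lost on one side of the ring and N1-N9 on the other. The ring opens into two molecules. One is dinitrogen, `[N:9]#[N:4]`, made of N9 and N4, the neighbouring pair cut out of the ring. The other is the open chain `CC(C)(C)[N-:1][N+:2]#[C:7]C(F)(F)F`, where the atoms run from the tert-butyl group through N1 and N2 to C7 and on to the trifluoromethyl group. The product side holds no bond between atoms that were unbonded in the reactant. In the drawing, N9 and N4 are triply bonded, and so are N2 and C7. In the open chain, N1 bears a formal negative charge and N2 a formal positive charge.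

One set of geometries, optimised at B3LYP-D3(BJ)/def2-SVP, serves both levels; the energies are electronic, in the gas phase; a reaction energy is the difference between the separate, relaxed molecules of the two sides. This step's reaction energy reads 25.5 kcal/mol at B3LYP-D3(BJ)/def2-SVP and 17.8 kcal/mol at B3LYP-D3(BJ)/def2-TZVP; the shift is -7.7 kcal/mol. Over 274 counted steps of this class, the shift has a median of -7.1 kcal/mol, eight of ten from -7.6 kcal/mol to -6.4 kcal/mol; among those counted, this step lies under that span. Given a further step of the class, the reaction energy at B3LYP-D3(BJ)/def2-TZVP is estimated as the one at B3LYP-D3(BJ)/def2-SVP less 7.1 kcal/mol, with a margin of 0.7 kcal/mol, that span's farthest reach from its median; such a margin covers the move from one level to the other and says nothing of the error left at the second. On this step: 25.5 kcal/mol less 7.1 kcal/mol gives 18.4 kcal/mol, where B3LYP-D3(BJ)/def2-TZVP gives 17.8 kcal/mol, 0.6 kcal/mol away, inside the margin; since the margin is the span's longer side, a step beyond the end nearer the median can still lie inside it.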